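The case under discussion is the step `CO[C:3](=O)[C@@:9]1(C)[CH:6]=[CH:1][CH:4]=[C:8]1C1CC1>>CO[C:3](=O)[C@@:8]1(C2CC2)[C:9](C)=[CH:6][CH:1]=[CH:4]1`. The forecaster thought of the migrating atom C3 as a carbonyl carbon, and it reasoned that such a group should move far more readily than a plain alkyl group.

As drawn, the ring has five carbons. C9 bears the methyl group and the ester group, and its neighbour C8 bears the cyclopropyl group. C3-C9 breaks and C3-C8 forms. C8-C4 drops to a single bond, C4-C1 rises to a double bond, C1-C6 drops to a single bond and C9-C6 rises to a double bond, so C8 becomes the new quaternary centre. The step drawn here, read from left to right, is a [1,5]-sigmatropic shift of an acyl group around a cyclopentadiene ring.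

The forecaster argued that the carbonyl pi system could interact with the diene at the bridging geometry. That contact should spread electron density over the ring and the carbonyl oxygen in the transition state. The barrier should then lie well below what a methyl shift would cost. The forecaster judged that the cyclopropyl group should lose its conjugation with the diene on reaching a saturated carbon. That loss might push the transition state slightly toward the product side, yet a shift of nearly degenerate type should stay close to symmetric. The forecaster concluded that the transition state should be central, with C3 bridging C8 and C9 nearly equally. It expected the forming C3-C8 bond to be marginally longer than the breaking C3-C9 bond.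

The energies come next. The level is ωB97X-D/def2-TZVP//B3LYP-D3(BJ)/def2-SVP in the gas phase, the energies are given in electronic energy and a barrier is counted from the reactant at its lowest located minimum, unless something else is named. Between the two ends of the step stands a reaction energy of 1.7 kcal/mol between the reactant and the product, each at its lowest located minimum, in electronic energy at ωB97X-D/def2-TZVP//B3LYP-D3(BJ)/def2-SVP in the gas phase. For the shift itself the calculation gives a 33.6 kcal/mol barrier above the reactant at its lowest located minimum, in electronic energy at ωB97X-D/def2-TZVP//B3LYP-D3(BJ)/def2-SVP in the gas phase. The blind forecast of 26.0 kcal/mol for the barrier in electronic energy above the reactant at its lowest located minimum at ωB97X-D/def2-TZVP//B3LYP-D3(BJ)/def2-SVP in the gas phase came out 7.6 kcal/mol too low.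

The optimised transition state has a single imaginary frequency of 582i cm-1. Along the path the breaking bond runs from a C3-C9 distance of 1.53 Å at the reactant end of the path to a C3-C9 distance of 1.93 Å at the transition state. The forecast of 2.14 Å for C3-C9 came out 0.21 Å too long. The forming bond appears in the computed structure as a C3-C8 distance of 1.93 Å, and the path ends with a C3-C8 distance of 1.53 Å at the product end of the path. The blind forecast of 2.20 Å for C3-C8 at the transition state came out 0.27 Å too long. C3-C8 at the transition state, 1.93 Å, and C3-C9, 1.93 Å, are about the same.

The remaining question is the look of the transition state. By bond order is meant the Wiberg bond order in the IAO basis, by charge the IAO charge, at B3LYP-D3(BJ)/def2-SVP. The two bonds at the migrating carbon appear as C3-C8 with a bond order of 0.41 at the transition state and C3-C9 with a bond order of 0.41. Around the ring stand C9-C6 with a bond order of 1.33 and C4-C1 with a bond order of 1.44. The remaining ring bonds come in as C8-C4 with a bond order of 1.32 and C1-C6 with a bond order of 1.44. C3-C8 has made 43% of its change in bond order, and C3-C9 has made 56% of its change in bond order. The two forming and breaking bonds have made 50% of their change in bond order on average. Along the path the bonds change in one stage. The blind forecast that the transition state would be central holds: the transition state is central.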